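Exam question: in the step `CC(=O)N(C)[C:8]1=[CH:4][C@H:2]2O[C@@H:5]1[CH:3]=[CH:9]2>>CC(=O)N(C)[c:8]1[cH:4][cH:2]o[cH:5]1.[CH:9]#[CH:3]`, how far have the two breaking bonds stretched at the transition state, and how high is the barrier?

The forecaster thought that the oxygen-bridged bicycle would come apart in a single event into a furan and a small alkyne. As drawn, from left to right, this step is a retro-Diels-Alder loss of an alkyne from a 7-oxanorbornadiene to a furan.

The structures as drawn come first. The ring oxygen bridges C2 and C5. C2 is bonded to C4 and C9, while C5 is bonded to C8 and C3. C3 and C9 share a double bond, and so do C4 and C8. The amide nitrogen sits on C8. C2-C9 and C5-C3 break, and C3 and C9 leave as the alkyne `C#C`. The remaining product is the furan `CC(=O)N(C)c1ccoc1`, which keeps the amide group.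

The forecaster reasoned that the gain from forming the furan should pull the transition state toward the reactant side. It reasoned that both bonds would still have to lengthen by a large share before that gain could be felt. It concluded that the saddle point would be central. The forecaster expected the oxygen bridge and the furan product to lower the barrier relative to an all-carbon analogue, and it guessed the height of the climb from that comparison.

The forecaster reasoned that the nitrogen lone pair on C8 would feed electrons into the retained alkene and the incipient furan ring. It expected this to advance the breaking of C5-C3 slightly relative to C2-C9. It judged that the asymmetry should be small because the amide donates weakly and the rest of the frame is symmetric. It pictured both bonds at nearly equal lengths at the saddle point.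

Now to the calculation. The path has a single stage. The optimised structure starts with a C2-C9 distance of 1.55 Å at the reactant end of the path and a C5-C3 distance of 1.55 Å. The transition state has a C2-C9 distance of 2.19 Å at the transition state. The forecast of 2.22 Å for C2-C9 came out 0.03 Å too long, which counts as a hit. Across the ring stands a C5-C3 distance of 2.14 Å. The forecast of 2.27 Å for C5-C3 came out 0.13 Å too long, which counts as a hit.

How far have the bonds come in electronic terms? By bond order is meant the Wiberg bond order in the IAO basis, by charge the IAO charge, at B3LYP-D3(BJ)/def2-SVP. The computed transition state has C2-C9 with a bond order of 0.38 at the transition state and C5-C3 with a bond order of 0.40. Inside the ring that stays, the same structure has C2-C4 with a bond order of 1.32, C8-C5 with a bond order of 1.25 and C4-C8 with a bond order of 1.47. The leaving pair of carbons shows C3-C9 with a bond order of 2.49. On those two carbons, C3 holds -0.16 e on C3 at the reactant end of the path and -0.22 e on C3 at the transition state, and C9 holds -0.15 e on C9 at the reactant end of the path and -0.23 e on C9 at the transition state.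

C2-C9 has covered 61% of the way to its product bond order, and C5-C3 has covered 59% of the way to its product bond order. At the transition state, C2-C9 and C5-C3 are about equally far along. On average the two breaking bonds stand at 60% of their change in bond order at the transition state. The blind forecast that the transition state would be central does not hold: the saddle point is late.

What remains is the height of the climb. The level is ωB97M-V/def2-TZVP//B3LYP-D3(BJ)/def2-SVP in the gas phase and the energies are given in free energy (harmonic, 1 atm), unless something else is named; a barrier is counted from the reactant at its lowest located minimum. The calculation gives a 39.2 kcal/mol barrier in free energy (harmonic, 1 atm) above the reactant at its lowest located minimum at ωB97M-V/def2-TZVP//B3LYP-D3(BJ)/def2-SVP in the gas phase. The blind forecast of 31.0 kcal/mol for the barrier in free energy (harmonic, 1 atm) above the reactant at its lowest located minimum at ωB97M-V/def2-TZVP//B3LYP-D3(BJ)/def2-SVP in the gas phase came out 8.2 kcal/mol too low.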